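`C/[C:8]([C:6](=O)[C:4](C)(C)C)=[CH:5]\N`

Four atoms make up the ring at the saddle point of this step: C4, C5, C8 and C6, in that order round the ring. The step as drawn is `C/[C:8]([C:6](=O)[C:4](C)(C)C)=[CH:5]\N>>C[C:8](=[C:6]=O)[CH:5](N)[C:4](C)(C)C`.

A class here gathers steps in which the same bonds change; in this step a carbon-carbon bond forms, a carbon-carbon bond breaks, a carbon-carbon single bond becomes a double bond and a carbon-carbon double bond becomes a single bond; its fellow members are steps that start from one molecule, from two public data sets, recomputed here. The class takes in which changing bonds share an atom and leaves out all else in a structure; in size the members go up to 10 non-hydrogen atoms.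

What is the starting molecule? It is a ketone, with C6 as its carbonyl carbon. C6 has two carbon neighbours. One neighbour is C4, the quaternary carbon of a tert-butyl group, which bears three methyl groups. The other neighbour is C8, an alkene carbon that bears a methyl group and is double-bonded to C5. C5 bears one hydrogen and an amino group.

Which bonds change among these atoms? C4-C6 breaks and C4-C5 forms, which gives C4 a new carbon neighbour. C8-C5 drops to a single bond. C6-C8 rises to a double bond. Each of the four reacting atoms stands in two of these bonds.

What is new in the product? It holds a ketene unit: C6 is double-bonded to C8 on one side and to the oxygen on the other, and C8 bears the methyl group and C5. C5 is now a saturated carbon, and its four neighbours are the hydrogen, the nitrogen of the amino group, C4 of the tert-butyl group, and C8.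

B3LYP-D3(BJ)/def2-SVP, gas phase, for energies, geometries and harmonic frequencies alike; in this class one molecule passes through the saddle point, and both barriers count from the minimum at the reactant end of the path. The energy that vibrations keep at absolute zero, the zero-point energy, differs between starting point and saddle point: that difference is added to the electronic barrier. This step's barrier goes from 72.8 kcal/mol in electronic energy to 70.5 kcal/mol with zero-point energy: by -2.3 kcal/mol. 812 steps counted for the class: a median correction of -2.6 kcal/mol, four in five between -3.5 kcal/mol and -1.4 kcal/mol; this step's correction lies inside that range. An estimate for a further step of the class: its electronic barrier with 2.6 kcal/mol taken off, give or take 1.2 kcal/mol; at least four counted steps in five bear that out. Tried on this step: 72.8 kcal/mol with 2.6 kcal/mol taken off comes to 70.2 kcal/mol; the calculation gives 70.5 kcal/mol: 0.3 kcal/mol off, inside the margin.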